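A forecaster could see the structures, the bonds that change, the level and the medium, and it could see no number of the calculation. The reaction as drawn is `Cl[C:7]1=[CH:6]C[CH:4]=[CH:9]1.C/[N:8]=[CH:1]/c1cc(F)cc(F)c1>>C[N:8]1[C@@H:6]2C[C@@H:4]([CH:9]=[C:7]2Cl)[C@@H:1]1c1cc(F)cc(F)c1`. As drawn, from left to right, this step is a hetero-Diels-Alder reaction of a diene with a heterodienophile. Partner A is `Cl[C:7]1=[CH:6]C[CH:4]=[CH:9]1`, which bears C4, C6, C7 and C9, and partner B is `C/[N:8]=[CH:1]/c1cc(F)cc(F)c1`, which bears C1 and N8.

Partner A is a ring of five atoms with one double bond between C6 and C7 and another between C4 and C9. A methylene group joins C6 to C4, and a chlorine atom is bonded to C7. Partner B has a methyl group on N8, a difluorophenyl ring on C1 and a double bond between C1 and N8. In the product C4-C1 and C6-N8 are new bonds, so two bonds form. C1-N8 drops to a single bond, C4-C9 and C7-C6 each drop to a single bond, and C9-C7 rises to a double bond.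

From the structures the forecaster reasoned that the neutral imine would be a weak partner for this addition. The forecaster argued that the nitrogen lone pair would raise the energy of the imine. It reasoned that no protonation would be there to lower its empty orbital. The two fluorine atoms should make C1 a better acceptor. The forecaster thought that the imine carbon would carry the larger acceptor coefficient and that the nitrogen would be the electron-rich end. The forecaster supposed that the chlorine on C7 should pull density away from C6 and that C4 should be the more nucleophilic end of the diene, but this is probably mistaken, as weak π donation from the chlorine favours C6 as that end. The forecaster concluded that C4-C1 would be the shorter forming bond at the transition state and that C6-N8 would be the longer. The loss of translational and rotational freedom should add to the cost in free energy. The forecaster inferred its barrier from that loss and from the reluctant imine. Both forming bonds should be still long at the saddle point, and the ring should be only partly developed. The forecaster judged that the transition state would be central.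

The energies come next. Here the level is ωB97M-V/def2-TZVP//B3LYP-D3(BJ)/def2-SVP in the gas phase, energies are told in free energy (harmonic, 1 atm) and a barrier is measured from the separated molecules, save where something else is named. Between the two ends of the step, the calculation places a 0.1 kcal/mol reaction energy at ωB97M-V/def2-TZVP//B3LYP-D3(BJ)/def2-SVP in the gas phase, in free energy (harmonic, 1 atm), between the separate, relaxed molecules of the two sides. For the separated partners, the gap from the HOMO of partner B to the LUMO of partner A at B3LYP-D3(BJ)/def2-SVP, 6.1 eV, is larger than the gap from the HOMO of partner A to the LUMO of partner B at B3LYP-D3(BJ)/def2-SVP, 4.5 eV. At the saddle point the electronic energy divides into distortion and interaction: the 21.8 kcal/mol of electronic energy to distort partner A, the 14.9 kcal/mol of electronic energy to distort partner B and the electronic interaction energy of -20.0 kcal/mol between them add up to the barrier of 16.7 kcal/mol in electronic energy above the separated molecules at B3LYP-D3(BJ)/def2-SVP in the gas phase. For the whole climb in free energy, the calculation arrives at a barrier of 38.2 kcal/mol at ωB97M-V/def2-TZVP//B3LYP-D3(BJ)/def2-SVP in the gas phase, in free energy (harmonic, 1 atm), above the separated molecules. The blind forecast of 36.0 kcal/mol for the barrier in free energy (harmonic, 1 atm) above the separated molecules at ωB97M-V/def2-TZVP//B3LYP-D3(BJ)/def2-SVP in the gas phase turned out 2.2 kcal/mol too low.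

Geometry is the next matter. The saddle point is exo, its reacting atoms form a ring of six atoms, and it has a single imaginary frequency of 510i cm-1. Along the path the bonds change in one stage. The new carbon-carbon bond spans a C4-C1 distance of 2.24 Å at the transition state, against a C4-C1 distance of 1.58 Å at the product end of the path. The blind forecast of 2.18 Å for C4-C1 at the transition state turned out 0.06 Å too short, which counts as a hit. In the optimised structure the carbon-nitrogen contact comes to a C6-N8 distance of 1.98 Å, and the path ends with a C6-N8 distance of 1.48 Å at the product end of the path. The blind forecast of 2.42 Å for C6-N8 at the transition state turned out 0.44 Å too long. The guess that C4-C1 would be the shorter forming bond does not hold: C6-N8 is the shorter.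

The remaining question is the look of the transition state. The bond orders are of Wiberg's kind, in the IAO basis and the charges are IAO charges, at B3LYP-D3(BJ)/def2-SVP. Charge passes between the partners: partner A has given up 0.13 e of charge at the transition state, and partner B has taken up 0.13 e of charge at the transition state. The two forming bonds carry a C4-C1 bond order of 0.36 at the transition state and a C6-N8 bond order of 0.47. In the ring of partner A the saddle point has a C9-C7 bond order of 1.40, a C4-C9 bond order of 1.43 and a C7-C6 bond order of 1.31. The bond between the imine atoms shows a C1-N8 bond order of 1.42. C4-C1 stands at 39% of its change in bond order, and C6-N8 stands at 49% of its change in bond order. On average the two forming bonds stand at 44% of their change in bond order. The two forming bonds have a synchronicity of 0.89 at the transition state. The blind forecast that the transition state would be central holds: the saddle point is central.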